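`CC[S:9]([CH2:1][CH3:4])=[N:6]S(=O)(=O)c1c(F)c(F)c(F)c(F)c1F`

Look at S9 in this drawing, a sulfur carrying two ethyl groups and a double bond to N6: `CC[S:9]([CH2:1][CH3:4])=[N:6]S(=O)(=O)c1c(F)c(F)c(F)c(F)c1F>>[CH2:4]=[CH2:1].CC[S:9][NH:6]S(=O)(=O)c1c(F)c(F)c(F)c(F)c1F`. As drawn, from left to right, this step is a syn elimination of a sulfilimine over five centres, the nitrogen taking the beta hydrogen, giving an alkene and a sulfenamide.

What sits on N6? A sulfonyl group, and the sulfur of that group bears two oxygens and a pentafluorophenyl ring: six ring carbons, five of them bearing fluorine and the sixth bonded to the sulfonyl sulfur. You will find no hydrogen on N6 in the reactant.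

Which ethyl group takes part? The labelled one: C1 is its methylene carbon, bonded to S9, and C4 is its methyl carbon, bearing H4 and two further hydrogens. C1 carries two hydrogens of its own, and these hydrogens are the only substituents on the two carbons.

Now follow H4. It passes from C4 to N6: H4-C4 breaks and H4-N6 forms. In the same step C1-S9 breaks, and C4-C1 rises to a double bond. What leaves? C1 and C4 depart as ethene, `[CH2:4]=[CH2:1]`. And what is the other product? It is the sulfenamide `CC[S:9][NH:6]S(=O)(=O)c1c(F)c(F)c(F)c(F)c1F`, in which S9 has two neighbours, the second ethyl group and N6, while N6 bears the former H4 and the sulfonyl group. The sulfur-nitrogen bond is drawn double on the left of the arrow and single on the right.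

Every barrier here is an electronic energy at B3LYP-D3(BJ)/def2-SVP; every structure stays as optimised in the gas phase; a solvent model changes the energy alone; barriers are heights above the reactant at its lowest located minimum. This step's barrier is 23.7 kcal/mol in the gas phase and 28.4 kcal/mol in a conductor-like polarizable continuum model of acetonitrile; that makes a shift of +4.7 kcal/mol. Among the steps counted for the class, 95 in all, the median shift of the barrier is +3.5 kcal/mol; eight of ten lie between +1.3 kcal/mol and +4.6 kcal/mol; this step belongs to those counted and lies above that span. With a further step of the class in view, the estimate of the barrier in the conductor-like model of acetonitrile is the value in the gas phase plus 3.5 kcal/mol, plus or minus 2.2 kcal/mol, the farthest that the span runs from its median; no error of a continuum model is in that margin, only the spread of the shift; the margin of this class is larger than half of its median shift (2.2 kcal/mol against 3.5 kcal/mol): in eight of ten counted steps the barrier shifts the same way, by +1.3 kcal/mol at one end and +4.6 kcal/mol at the other, so the class gives the direction and not the size. For the step at hand, 23.7 kcal/mol plus 3.5 kcal/mol gives 27.2 kcal/mol, beside 28.4 kcal/mol computed in the conductor-like model of acetonitrile, and that leaves 1.2 kcal/mol, inside the margin; with nothing added the gap would be 4.7 kcal/mol; a step past the span's end nearer the median may still be inside the margin, which goes by the longer side. This step's gas-phase barrier is better taken from ωB97M-V/def2-TZVP, which on the same geometries gives 35.1 kcal/mol.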